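`CC(C)O[C:9](/[CH:3]=[N:5]/C)=[N+:7]=[N-:4]`

By how much do two kinds of calculation differ on the barrier of this step, where does the step stand in its class, and what allowance belongs to a next step of that class?

C9 carries an isopropoxy group through its oxygen, the diazo group with N7 and N4, and the imine carbon C3, and the imine nitrogen N5 bears a methyl group: `CC(C)O[C:9](/[CH:3]=[N:5]/C)=[N+:7]=[N-:4]>>CC(C)O[c:9]1[cH:3][n:5](C)[n:4][n:7]1`. As drawn, from left to right, this step is a ring closure of an alpha-diazoimine to a 1,2,3-triazole. In the reactant N7 is bonded to C9 and has the formal positive charge, while the terminal nitrogen N4 has the formal negative charge. C3 bears one hydrogen and stands between C9 and N5, with a single bond to C9 and a double bond to N5 as drawn. N5 and N4 have no bond between them at the start. N5-N4 forms in this step and closes a five-membered ring of C9, C3, N5, N4 and N7. In the same step N5-C3 and C9-N7 drop to single bonds and C3-C9 rises to a double bond. New in the product is the triazole ring, where N5 now bears the methyl group, C3 and N4, and the formal charges on N7 and N4 are gone.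

The geometries come from B3LYP-D3(BJ)/def2-SVP; the barriers, electronic energies in the gas phase, count from the reactant at its lowest located minimum. 7.8 kcal/mol at B3LYP/def2-SVP, 6.6 kcal/mol at B3LYP-D3(BJ)/def2-SVP: this step's barrier moves by -1.2 kcal/mol between the two. Eight of ten of the 80 steps of its class computed alike show a move between -1.1 kcal/mol and +0.1 kcal/mol, with a median of -0.6 kcal/mol: this step lies under the lower end of that span. A median move of -0.6 kcal/mol is less than the scatter around it: the allowance counts for more than the median; take the barrier at B3LYP/def2-SVP of a next step computed alike and add the median of its class; the barrier at B3LYP-D3(BJ)/def2-SVP should lie within 0.7 kcal/mol of that: eight of ten or more of the counted steps lay inside. This step's own barriers, 7.8 kcal/mol at B3LYP/def2-SVP and 6.6 kcal/mol at B3LYP-D3(BJ)/def2-SVP, differ by 1.2 kcal/mol; the class's median added gives a sum of 7.2 kcal/mol, 0.6 kcal/mol away: within the allowance; that allowance is the span's longer side from the median: a step can lie beyond the end nearer the median and within the allowance. This step belongs to the 80 steps counted.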